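How high is the barrier when these two molecules close a ring, and how much does that figure depend on what surrounds them?

Let us take the drawing as our starting point and read off which groups stand on the reacting atoms: `CC(C)(C)[C:5]#[N+:8][S-:9].FC(F)(F)[C:1]#[CH:3]>>CC(C)(C)[c:5]1[n:8][s:9][cH:3][c:1]1C(F)(F)F`. One reactant carries a tert-butyl group on C5. That carbon is joined by a triple bond to N8, which bears a formal positive charge, and N8 is bonded to S9, which bears a formal negative charge. So this molecule offers a chain of three atoms, with a carbon at one end and a sulfur at the other. The other reactant has a triple bond between C1 and C3. The trifluoromethyl group stands on C1, and C3 carries a hydrogen. That gives us two ends on each side, and the question is which end meets which.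

The product settles that as drawn. It is a five-membered ring, and we can walk round it: C5 is bonded to N8, N8 to S9, S9 to C3, C3 to C1, and C1 to C5. Every ring atom comes from one of the two reactants, and the formal charges are gone. The tert-butyl group is still on C5 and the trifluoromethyl group still on C1, so these two groups stand on neighbouring ring atoms, while the hydrogen on C3 stands next to the sulfur. No bond breaks in this step, and two bonds form. C5-C1 is the new bond between the two substituted carbons, and S9-C3 is the new bond between the sulfur and the carbon with the hydrogen. The two triple bonds of the reactants, C5-N8 and C1-C3, stand in the product as bonds of the ring.

Each number in a solvent rests on single points at the gas-phase geometries, in electronic energy at B3LYP-D3(BJ)/def2-SVP, and is set against the gas phase; the barrier is counted from the complex of the two partners; up to 0.5 kcal/mol counts as about the same. For this step the calculation finds a barrier of 12.6 kcal/mol in the gas phase. The conductor-like model raises the barrier by 1.2 kcal/mol in acetonitrile and raises it by 0.6 kcal/mol in toluene. SMD raises the barrier by 0.8 kcal/mol in acetonitrile and raises it by 0.5 kcal/mol in toluene: the second counts as about the same as in the gas phase. Which of the two continuum models is used, the conductor-like one or SMD, moves the barrier by no more than 0.5 kcal/mol for either solvent. Charges are IAO charges. The labelled atoms are C5, N8 and S9 of the chain and C1 and C3 of the triple bond it meets; at them C5-C1 and S9-C3 form, and C5-N8 and C1-C3 are triple as drawn in the reactants and ring bonds as drawn in the product. Signs aside, the labelled atoms bear about as much charge at the transition state as at the reactant end of the path. Of every 100 steps computed alike whose labelled atoms bear about as much charge, signs aside, at the transition state, acetonitrile in the conductor-like model lowers the barrier in 51, leaves it about the same in 33 and raises it in 16: this step is one of the 16 with the higher barrier; in SMD acetonitrile raises this step's barrier.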